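Notes to self. Bonds to make, from `CC/[CH:1]=[CH:2]/[CH:7]=[CH2:5].c1coc(C[CH:4]=[O:9])c1>>CC[C@H:1]1[CH:2]=[CH:7][CH2:5][O:9][C@H:4]1Cc1ccco1`: C1-C4 and C5-O9. C4-O9 drops to a single bond, C1-C2 and C7-C5 each drop to a single bond, and C2-C7 rises to a double bond.

The step drawn here, read from left to right, is a hetero-Diels-Alder reaction of a diene with a heterodienophile.

The chain C1, C2, C7, C5 comes from the diene, with the ethyl group on C1. The other partner brings C4 and O9, and C4 carries a methylene link to a furan ring. The product ring runs C1, C2, C7, C5, O9, C4: six atoms, one of them oxygen. C1 and C4 are stereocentres in the product.

The saddle point and the minima on both sides were optimised at B3LYP-D3(BJ)/def2-SVP; every other level here is a single point on those geometries. At that saddle point the reacting atoms form a ring of six atoms, and the shape is endo.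

Open questions for these notes. How high is the barrier at the geometry's own level? What do the single points make of it? How far does each one stand from the geometry's own value? And what does the reaction energy come to at each level?

Convention for what comes: unless the sentence names something else, read every energy as electronic energy at B3LYP-D3(BJ)/def2-SVP in the gas phase and every barrier as measured from the separated molecules.

The saddle point comes with a 19.0 kcal/mol barrier in electronic energy above the separated molecules at B3LYP-D3(BJ)/def2-SVP in the gas phase. Single points on those same structures then give a 22.5 kcal/mol barrier in electronic energy above the separated molecules at B3LYP-D3(BJ)/def2-TZVP//B3LYP-D3(BJ)/def2-SVP in the gas phase. The last of the three levels comes to a 19.4 kcal/mol barrier in electronic energy above the separated molecules at PBE0-D3(BJ)/def2-TZVP//B3LYP-D3(BJ)/def2-SVP in the gas phase.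

Now the two ends of the path, product against reactants. The calculation has a reaction energy that comes to -26.2 kcal/mol in electronic energy between the separate, relaxed molecules of the two sides at B3LYP-D3(BJ)/def2-SVP in the gas phase. The next single point brings a reaction energy that comes to -19.0 kcal/mol in electronic energy between the separate, relaxed molecules of the two sides at B3LYP-D3(BJ)/def2-TZVP//B3LYP-D3(BJ)/def2-SVP in the gas phase. The last level comes to a reaction energy that comes to -28.9 kcal/mol in electronic energy between the separate, relaxed molecules of the two sides at PBE0-D3(BJ)/def2-TZVP//B3LYP-D3(BJ)/def2-SVP in the gas phase.

Now each single-point barrier set against the value at the geometry's own level, in the same order of levels. For the first, in electronic energy in the gas phase, the change from B3LYP-D3(BJ)/def2-SVP to B3LYP-D3(BJ)/def2-TZVP//B3LYP-D3(BJ)/def2-SVP raises the barrier, counted from the separated molecules, by 3.5 kcal/mol. For the second, in electronic energy in the gas phase, the change from B3LYP-D3(BJ)/def2-SVP to PBE0-D3(BJ)/def2-TZVP//B3LYP-D3(BJ)/def2-SVP moves the barrier, counted from the separated molecules, by 0.4 kcal/mol: the two values count as about the same.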